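`C[Si](C)(C)C[C:2]1=[CH:1][C@H:4](C)[N:7]=[N:9][CH2:6]1>>C[Si](C)(C)C[C:2](/[CH:1]=[CH:4]\C)=[CH2:6].[N:9]#[N:7]`

`COC(OC)[C:2]1=[CH:1][C@@H:4](C)[N:7]=[N:9][CH2:6]1>>COC(OC)[C:2](/[CH:1]=[CH:4]\C)=[CH2:6].[N:7]#[N:9]`

One class holds both reactions shown: taken from left to right as drawn, either one is a retro-Diels-Alder loss of dinitrogen from a 3,6-dihydropyridazine to a diene.

Both reactions start from the same kind of ring, and both give dinitrogen. On the left-hand side of each stands a single molecule: a six-membered ring of C2, C1, C4, N7, N9 and C6, with a methyl group on C4. On the right-hand side of each stand two molecules: dinitrogen, made of N7 and N9, and an open-chain diene with C6, C2, C1 and C4 in a row. Two bonds break, C4-N7 and C6-N9, and the ring is gone with them. The right-hand side has no bond between atoms that were unbonded on the left. Instead, C4-C1 rises to a double bond, C2-C6 rises to a double bond, N9-N7 rises to a triple bond, and C1-C2 drops to a single bond. The one group that changes stands on C2: a (trimethylsilyl)methyl group in the (trimethylsilyl)methyl member, a dimethoxymethyl group in the dimethoxymethyl member. On either side, that group stands directly on an atom whose bonds change. On the left-hand side it is next to C6, which holds one of the two bonds to nitrogen, and C1 lies between it and C4, which holds the other. On the right-hand side C2 is an inner carbon of the diene, with C6 as the methylene end beside it.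

The four numbers rest on the structures optimised in the gas phase; reaction energies are ranked with their signs, the more negative being the lower, and not ranked at 1.0 kcal/mol or less apart; either member's reaction energy is a difference between the separate, relaxed molecules of the two sides: right-hand side less left-hand side; the reaction energies compared are electronic ones, from the single level B3LYP-D3(BJ)/def2-SVP.

For the reaction energy in the gas phase the calculation returns -25.7 kcal/mol for the (trimethylsilyl)methyl member and -28.3 kcal/mol for the dimethoxymethyl member, so that the dimethoxymethyl member lies 2.6 kcal/mol lower.

Taken in a conductor-like polarizable continuum model of acetonitrile, the reaction energy is -22.4 kcal/mol in the (trimethylsilyl)methyl member's case and -24.5 kcal/mol in the dimethoxymethyl member's; the dimethoxymethyl member's reaction energy is the lower of the two, by 2.1 kcal/mol.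

Subtracting the (trimethylsilyl)methyl member's reaction energy from the dimethoxymethyl member's gives the energy of a formal exchange: the dimethoxymethyl member's reaction forwards, the (trimethylsilyl)methyl member's backwards.

Between the gas phase and the conductor-like model of acetonitrile the shifts in reaction energy are +3.3 kcal/mol for the (trimethylsilyl)methyl member, +3.8 kcal/mol for the dimethoxymethyl member; that takes the difference from -2.6 kcal/mol to -2.1 kcal/mol: a change of 0.5 kcal/mol.

From 253 reactions of this class 315 pairs were formed and counted: a reaction energy shifts by 3.2 kcal/mol in the median, a difference by 0.4 kcal/mol (sizes only); eight in ten differences change by 0.8 kcal/mol at most; a lower member can be named in the gas phase in 240 pairs: in the conductor-like model of acetonitrile the same member is lower in 221, the other in 1, and the call is too close in 18; this pair was itself counted.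

For a pair of the class that was not counted, take the difference as it stands in the gas phase and use that value in the conductor-like model of acetonitrile: eight pairs out of ten stay within 0.8 kcal/mol; of the 240 ranked pairs the ranking survives in 221; single reaction energies are shifted at least twice as much, 3.2 kcal/mol against 0.4 kcal/mol in the median; the counts compare one setting with the other and give no verdict on the continuum model.

Carried over unchanged, this pair's difference would be off by 0.5 kcal/mol, within the 0.8 kcal/mol allowed; in the gas phase as in the conductor-like model of acetonitrile, the lower reaction energy belongs to the dimethoxymethyl member.

How often such an estimate holds was counted on some computed cases of the class; for further cases it may hold less often.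

With the geometries unchanged, a better level, ωB97M-V/def2-TZVP, gives gas-phase reaction energies of -31.2 kcal/mol for the (trimethylsilyl)methyl member and -33.1 kcal/mol for the dimethoxymethyl member.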